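`C[CH2:1][N:7]1C[CH2:5]1`

Notes to self on the bonds that have to change. C1-H1 breaks, C5-H5 breaks, and H1-H5 forms, all in the same step. The whole thing, with labels, is `C[CH2:1][N:7]1C[CH2:5]1>>C[CH-:1][N+:7]1=[CH:5]C1.[H][H]`.

Reading the reactant `C[CH2:1][N:7]1C[CH2:5]1`: N7 sits in a three-membered ring and carries an ethyl group. C1 is the methylene carbon of that ethyl group, bonded to N7 and holding H1. C5 is one of the ring carbons, also bonded to N7, and it holds H5. So both hydrogens that leave come from carbons attached to the same nitrogen, and they leave as a pair, `[H][H]`.

What stays is `C[CH-:1][N+:7]1=[CH:5]C1`. As drawn, C1 bears a negative formal charge, N7 a positive one, and N7 is drawn with a double bond to C5 inside the ring. The ring is still there, still three atoms.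

The saddle point and the minima on both sides of it were optimised at B3LYP-D3(BJ)/def2-SVP. Every other level below is a single point on those structures.

Questions I want answered when I come back to this page. How high is the barrier for pushing out a hydrogen molecule and leaving a species with separated formal charges? How does the number change with the level that is named next to it? What does each of the two other levels do to the value of the geometry's own level?

Convention for the energies: barriers are counted from the minimum at the reactant end of the path; unless something else is named they are given in electronic energy, in the gas phase, at B3LYP-D3(BJ)/def2-SVP.

Shifts come before the absolute values, one level after the other. In electronic energy in the gas phase, the change from B3LYP-D3(BJ)/def2-SVP to M06-2X/def2-TZVP//B3LYP-D3(BJ)/def2-SVP raises the barrier, counted from the minimum at the reactant end of the path, by 8.9 kcal/mol. Then the second single-point level: in electronic energy in the gas phase, the change from B3LYP-D3(BJ)/def2-SVP to ωB97M-V/def2-TZVP//B3LYP-D3(BJ)/def2-SVP raises the barrier, counted from the minimum at the reactant end of the path, by 9.1 kcal/mol.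

Now the barriers themselves, same order of levels. For the loss of H1 and H5 from `CCN1CC1`, keeping the structures of the saddle point and of the minima on both sides as B3LYP-D3(BJ)/def2-SVP gave them, the barrier in electronic energy above the minimum at the reactant end of the path in the gas phase is 80.1 kcal/mol at B3LYP-D3(BJ)/def2-SVP, 89.0 kcal/mol at M06-2X/def2-TZVP and 89.2 kcal/mol at ωB97M-V/def2-TZVP.

The reaction energies get their own paragraph, again level by level. The optimisation level yields a reaction energy in electronic energy between the minima at the two ends of the path at B3LYP-D3(BJ)/def2-SVP in the gas phase that comes to 70.2 kcal/mol. Next in line stands a reaction energy in electronic energy between the minima at the two ends of the path at M06-2X/def2-TZVP//B3LYP-D3(BJ)/def2-SVP in the gas phase that comes to 75.5 kcal/mol. The remaining entry is a reaction energy in electronic energy between the minima at the two ends of the path at ωB97M-V/def2-TZVP//B3LYP-D3(BJ)/def2-SVP in the gas phase that comes to 77.9 kcal/mol.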